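In `CC[n:6]1[n:7][n:3][c:5](-c2ccccc2)[n:1]1` an ethyl group sits on N6 and a phenyl group sits on C5. The ring itself has five atoms, four nitrogens and one carbon. N6 and C5 are not neighbours: N1 lies between them on one side of the ring, and N7 and N3 lie between them on the other. N1, N7 and N3 carry no substituent.

What does the reaction do to this ring? The reaction as drawn is `CC[n:6]1[n:7][n:3][c:5](-c2ccccc2)[n:1]1>>CC[N-:6][N+:1]#[C:5]c1ccccc1.[N:7]#[N:3]`. Two bonds of the ring break, C5-N3 and N6-N7. These two breaks cut the ring into two fragments. N7 and N3 leave as dinitrogen, `N#N`, and N6, N1 and C5 stay joined in the open chain of `CC[N-][N+]#Cc1ccccc1`.

What becomes of the bonds that remain? N7-N3 is the triple bond of dinitrogen in the product. C5-N1 is drawn as a triple bond in the open chain. No new bond forms: each of the four changes lies on a bond already drawn in the ring.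

Where do the formal charges fall? In the open chain N1 bears a positive formal charge and N6 a negative one, and these two atoms stay bonded to each other. The two charges cancel, so the open chain is neutral overall, as the ring was. The ethyl group stays on N6 and the phenyl group stays on C5, and no bond to either group changes.

What does it cost to reach the saddle point between these structures?

No structure was relaxed in a solvent: each number there rests on single points at the gas-phase geometries and is set against the gas phase; energies are electronic, at B3LYP-D3(BJ)/def2-SVP, the barrier counted from the minimum at the reactant end of the path; 0.5 kcal/mol or less counts as about the same. For this opening of the ring, the calculation finds a barrier of 44.2 kcal/mol in the gas phase.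

For acetonitrile, the conductor-like model raises the barrier by 3.0 kcal/mol; SMD raises it by 4.1 kcal/mol. For toluene, the conductor-like model raises the barrier by 1.7 kcal/mol; SMD raises it by 2.6 kcal/mol. In the conductor-like model the barrier comes out 1.3 kcal/mol higher in acetonitrile than in toluene.

Which atoms carry the change in this step?

Charges are IAO charges. As drawn, the labelled atoms are the ring atoms N6, N7, N3, C5 and N1 of the reactant, where C5-N3 and N6-N7 break and C5-N1 and N7-N3 gain bond order. At the transition state the labelled atoms bear 0.48 e less charge, signs aside, than at the reactant end of the path. In every 100 steps computed alike whose labelled atoms bear over 0.10 e less charge, signs aside, at the transition state, acetonitrile in the conductor-like model lowers the barrier in 31, raises it in 34 and leaves it about the same in 35: this step belongs to the 34 with the higher barrier; in SMD acetonitrile raises this step's barrier.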